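In `C[C:7](C)([CH2:2]C(F)F)[N+:5](C)(C)[O-:8]>>C[C:7](C)=[CH:2]C(F)F.C[N:5](C)[OH:8]` the bonds to be made and broken are these: H2-O8 forms, H2-C2 breaks and C7-N5 breaks. As drawn, from left to right, this step is a Cope elimination. The reactant `C[C:7](C)([CH2:2]C(F)F)[N+:5](C)(C)[O-:8]` is an amine oxide, neutral overall, with a formal positive charge on N5 and a formal negative charge on O8. N5 carries two methyl groups besides O8 and C7. C7 bears two methyl groups as well, and its fourth bond runs to C2. C2 is a methylene carbon: H2 is one of its two hydrogens, and its other carbon neighbour is the difluoromethyl group. The oxygen that receives H2 and the carbon that gives it up are linked through N5 and C7. The products are two neutral molecules. C2-C7 rises to a double bond in the alkene `C[C:7](C)=[CH:2]C(F)F`, in which C2 has one hydrogen left. The hydroxylamine `C[N:5](C)[OH:8]` holds N5 with its two methyl groups and a hydroxyl group made of O8 and the former H2, and neither of these atoms carries a formal charge. Each barrier stands above the reactant at its lowest located minimum; every structure stays as optimised in the gas phase; a solvent model changes the energy alone; barriers are told in electronic energy, at B3LYP-D3(BJ)/def2-SVP. The barrier of this step is 13.7 kcal/mol in the gas phase, 16.0 kcal/mol in a conductor-like polarizable continuum model of toluene: the change of medium shifts the barrier by +2.3 kcal/mol. Looking at all 86 counted steps of this class, this change of medium moves the barrier by +2.4 kcal/mol in the median; +1.5 kcal/mol to +3.0 kcal/mol covers eight of ten steps; this step, itself counted, lies within that span. Turning to a further step of this class, the estimate of the barrier in the conductor-like model of toluene is the value in the gas phase plus 2.4 kcal/mol, in most cases within 0.9 kcal/mol, the farthest that the span runs from its median; what the margin covers is the shift's spread among the counted steps, not a model's error. On the present step 13.7 kcal/mol plus 2.4 kcal/mol comes out at 16.1 kcal/mol; the barrier computed in the conductor-like model of toluene is 16.0 kcal/mol; the two lie 0.1 kcal/mol apart, inside the margin; with nothing added the gap would be 2.3 kcal/mol.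

How often such an estimate holds was counted on some computed cases of the class; for further cases it may hold less often.

With the geometries unchanged, a better level, ωB97M-V/def2-TZVP, gives this step a gas-phase barrier of 22.7 kcal/mol.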